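Look at the two reactants as drawn: `[H]/[N:7]=[C:1](\C)[CH:6]=[C:8]=C` and `[H][H]`. What sits on the reacting atoms? N7 is an imine nitrogen that bears one hydrogen. C1, doubly bonded to it, carries a methyl group. C6 bears one hydrogen and links C1 to C8. C8 is the middle carbon of an allene, and the methylene end beyond it takes no part. The product is `C=[CH:8]/[CH:6]=[C:1](/C)[NH2:7]`.

Which bonds must change? N7-Ha forms and C8-Hb forms, while Ha-Hb breaks. In the drawing C1-N7 drops to a single bond, C1-C6 rises to a double bond and C6-C8 drops to a single bond. The reacting atoms N7, C1, C6, C8, Hb and Ha make a ring of six atoms at the transition state.

What would you say with the structures alone in front of you? The forecaster reasoned that a strong bond between two hydrogens must be given up while the two new bonds to hydrogen are still long and weak. It reasoned that an unequal sharing of roles between the two hydrogens would ease the cost, yet it still expected a high barrier. The forecaster thought that Ha-Hb must stretch before either new bond has strength, so its cleavage should come before the making of C8-Hb. It expected the breaking and the making to stand midway at the saddle point, which should therefore be central. The forecaster pictured a single cyclic event with no plateau, so the path should run in one stage.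

Now walk the path with me. Two conventions are needed: by bond order is meant the Wiberg bond order in the IAO basis, and what follows is electronic energy at B3LYP-D3(BJ)/def2-SVP in the gas phase wherever nothing else is named, with each barrier counted from the complex of the two partners.

Where do the two hydrogens stand close to the top of the climb? Watch the three bonds to hydrogen: at 49% of the stretch of the path in which the bonds change the electronic energy at B3LYP-D3(BJ)/def2-SVP in the gas phase is 22.3 kcal/mol above the complex of the two partners, with C8-Hb at 1.76 Å (bond order 0.22), N7-Ha at 1.54 Å (0.28), Ha-Hb at 0.89 Å (0.63).

How high is the top itself? For the saddle point the calculation gives a 22.5 kcal/mol barrier in electronic energy above the complex of the two partners at B3LYP-D3(BJ)/def2-SVP in the gas phase, and a single-point energy on the same geometry yields a 28.0 kcal/mol barrier in electronic energy above the complex of the two partners at ωB97M-V/def2-TZVP//B3LYP-D3(BJ)/def2-SVP in the gas phase. On the height: the blind forecast of 42.0 kcal/mol for the barrier in electronic energy above the complex of the two partners at B3LYP-D3(BJ)/def2-SVP in the gas phase came out 19.5 kcal/mol too high.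

And where on the path is that top? The transition state lies at 53% of the stretch of the path in which the bonds change. As to its character, the blind forecast that the transition state would be central does not hold: judged by how far the bond changes have come, the transition state is early.

Next, look beyond the saddle point and keep your eye on the same three distances: at 73% of the stretch of the path in which the bonds change the electronic energy at B3LYP-D3(BJ)/def2-SVP in the gas phase is 11.9 kcal/mol above the complex of the two partners, with C8-Hb at 1.49 Å (bond order 0.59), N7-Ha at 1.27 Å (0.63), Ha-Hb at 1.12 Å (0.25).

Does one of these bonds change before another? Regarding the sequence, the blind forecast that Ha-Hb would change before C8-Hb along the path has the numbers leaning its way: the bond orders put Ha-Hb ahead, though not by enough on every measure for a firm call.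

Is there any pause on the way? The forecast that the path would run in one stage holds: the path runs in one stage.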